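`Cl[Si:5]Cl.CCC[SiH:7](C)C`

Let us start at the board with the two silicon atoms on the left of the arrow. Si5 carries two chlorine atoms and nothing else, so as drawn it has just two bonds and no hydrogen. Si7 carries a propyl chain, two methyl groups and H7, so it has four bonds, and H7 is the one hydrogen on silicon anywhere on this side. The propyl chain is three carbons long and is joined to Si7 through its end carbon. We see no ring in either molecule and no formal charge. On the board we write the reaction: `Cl[Si:5]Cl.CCC[SiH:7](C)C>>CCC[Si:7](C)(C)[SiH:5](Cl)Cl`. The step drawn here, read from left to right, is an insertion of a silylene into the Si-H bond of a hydrosilane.

Now we compare the two sides atom by atom. On the right, Si5 and Si7 are joined to each other. The former H7 stands on Si5 and no longer on Si7. Both chlorine atoms stay on Si5; the propyl chain and both methyl groups stay on Si7. So each of the two silicon atoms has four bonds on the right. Si5-Si7 forms, Si5-H7 forms and Si7-H7 breaks: two bonds form and one breaks. No bond to carbon or chlorine changes.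

Two conventions come next, as we walk along the path. Charges are IAO charges and bond orders are Wiberg bond orders in the IAO basis. What follows is electronic energy at B3LYP-D3(BJ)/def2-SVP in the gas phase, with each barrier counted from the complex of the two partners, wherever nothing else is named.

Our eyes go to Si5, Si7 and H7 on the path, and the point at 25% of the stretch of the path in which the bonds change has an electronic energy at B3LYP-D3(BJ)/def2-SVP in the gas phase of 10.6 kcal/mol above the complex of the two partners, with 2.72 Å for Si5-Si7 (bond order 0.22), 1.81 Å for Si5-H7 (0.34), 1.55 Å for Si7-H7 (0.59).

Where does the transition state lie? The transition state is reached at 67% of the stretch of the path in which the bonds change. How high is it? The calculation gives a 23.2 kcal/mol barrier above the complex of the two partners, in electronic energy at B3LYP-D3(BJ)/def2-SVP in the gas phase. Beside it stands a 19.2 kcal/mol barrier above the complex of the two partners, in electronic energy at ωB97M-V/def2-TZVP//B3LYP-D3(BJ)/def2-SVP in the gas phase.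

How much of their change in bond order have the three bonds made at that saddle point? The three forming and breaking bonds have made 63% of their change in bond order at the transition state, on average: by that measure (under 40% early, over 60% late) it is late; where it lies on the way, in per cent of the stretch, is another measure. Along the path the bonds change in one stage.

We look again at H7, Si5 and Si7: the point at 75% of the stretch of the path in which the bonds change has an electronic energy at B3LYP-D3(BJ)/def2-SVP in the gas phase of 22.1 kcal/mol above the complex of the two partners, with 2.40 Å for Si5-Si7 (bond order 0.69), 1.59 Å for Si5-H7 (0.76), 2.02 Å for Si7-H7 (0.16). The path goes on beyond the point at 75% of that stretch: the energy there is still 47.0 kcal/mol above the minimum at the product end of the path. The whole step comes with a reaction energy of -24.9 kcal/mol between the minima at the two ends of the path, in electronic energy at B3LYP-D3(BJ)/def2-SVP in the gas phase.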